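`CC[CH:8]=[C:6]=O.Fc1cc(F)cc([CH:1]=[O:2])c1`

An ethyl group and a hydrogen atom sit on C8 of the ketene `CC[CH:8]=[C:6]=O`, and C8 is doubly bonded to C6. C6 stands in the middle of a chain of three atoms joined by two cumulated double bonds: C8 at one end, the ketene oxygen at the other. Apart from these two neighbours, C6 carries no group. The second molecule, `Fc1cc(F)cc([CH:1]=[O:2])c1`, is an aromatic aldehyde. Its carbonyl carbon C1 bears a hydrogen atom and a phenyl ring, and O2 is its doubly bonded oxygen. That ring holds two fluorine atoms, both meta to the ring carbon that carries C1, with a ring hydrogen between them. The whole change is drawn as `CC[CH:8]=[C:6]=O.Fc1cc(F)cc([CH:1]=[O:2])c1>>CC[C@H:8]1[C:6](=O)[O:2][C@@H:1]1c1cc(F)cc(F)c1`. At the reacting atoms, C8-C1 forms and C6-O2 forms, and in the same step C8-C6 drops to a single bond and C1-O2 drops to a single bond. The product is a beta-lactone, a four-membered ring of three carbon atoms and one oxygen atom. In its labelled structure, `CC[C@H:8]1[C:6](=O)[O:2][C@@H:1]1c1cc(F)cc(F)c1`, the ring runs through C8, C6, O2 and C1, and C1 closes back onto C8. C6 is now the lactone carbonyl carbon: the former ketene oxygen stays doubly bonded to it outside the ring, and O2 is the ring oxygen, singly bonded to C6 and C1. The ethyl group stays on C8 and the difluorophenyl ring stays on C1, so these two groups stand on neighbouring ring carbons. Each of those two carbons also keeps its hydrogen atom. Both fluorine atoms remain on the aromatic ring in their original positions. C8 and C1 now each carry four different groups, and the product is drawn with a defined configuration at both. As drawn, this reaction is a [2+2] cycloaddition of a ketene with a carbonyl compound to a beta-lactone; a card of that class is counted over 40 such reactions that we have computed ourselves, each with a path that joins its two ends; all of them pair a monosubstituted ketene with an aromatic aldehyde. A barrier counts from the separated molecules; all energies are electronic, at ωB97M-V/def2-TZVP//B3LYP-D3(BJ)/def2-SVP in the gas phase. From 12.4 kcal/mol to 24.0 kcal/mol run the middle eight tenths of the card's barriers; the median of all is 19.0 kcal/mol. As an estimate for a member left out, the median of the others has a mean absolute error of 3.7 kcal/mol; for 30% of the members it lies within two kcal/mol. For this reaction the estimate, the median of the other members, is 19.0 kcal/mol. The barrier from the calculation itself is 23.0 kcal/mol. Against the card's middle eight tenths this barrier lies inside the span. The estimate is 4.0 kcal/mol too low; this miss is about as large as the card's mean error, 3.7 kcal/mol. At the saddle point, C8-C1: between 2.45 Å and 2.60 Å in eight of ten of the card's reactions, 2.54 Å by the card's estimate, 2.56 Å in the calculation; C6-O2: between 1.62 Å and 1.78 Å in eight of ten of the card's reactions, 1.70 Å by the card's estimate, 1.62 Å in the calculation. The saddle point is central, judged by how far the bond changes have come.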